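The starting molecule, `C[C:10]1=[CH:1][CH:8]=[C:3](C2OCCO2)[CH2:9][S:5](=O)(=O)[CH2:7]1`, is a seven-membered ring. Going round it, one meets S5, C7, C10, C1, C8, C3 and C9, and C9 closes the ring by its bond to S5. S5 carries two oxygens, each doubly bonded. Its two ring neighbours, C7 and C9, are both methylene carbons. C7 is joined to C10, which bears a methyl group. C9 is joined to C3, which bears a ring group through one of that group's carbons. That group is a five-membered ring with two oxygens. As drawn, C1-C10 and C3-C8 are double bonds, and C1-C8 is the single bond between them.

The step as drawn is `C[C:10]1=[CH:1][CH:8]=[C:3](C2OCCO2)[CH2:9][S:5](=O)(=O)[CH2:7]1>>C[C:10](/[CH:1]=[CH:8]\[C:3](C1OCCO1)=[CH2:9])=[CH2:7].O=[S:5]=O`.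

The step drawn here, read from left to right, is a cheletropic loss of sulfur dioxide from a 2,7-dihydrothiepine 1,1-dioxide to a hexa-1,3,5-triene whose middle double bond is cis along the chain.

Two bonds break, C9-S5 and C7-S5, and S5 leaves with both of its oxygens. C7 and C9 become the two methylene ends of the open chain, which keeps the methyl group on C10 and the ring group on C3. In the drawing, C10-C7 and C9-C3 each rise to a double bond, and C1-C8 rises to a double bond as well. C3-C8 and C1-C10 each drop to a single bond.

Now to the path itself. The charges are IAO charges and the bond orders are of Wiberg's kind, in the IAO basis. What follows is electronic energy at B3LYP-D3(BJ)/def2-SVP in the gas phase wherever nothing else is named, with each barrier counted from the minimum at the reactant end of the path.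

The atom to watch is S5, with its two bonds to carbon, C9-S5 and C7-S5. In the calculation, 24% into the stretch of the path in which the bonds change, the electronic energy at B3LYP-D3(BJ)/def2-SVP in the gas phase stands at 13.8 kcal/mol above the minimum at the reactant end of the path; C9-S5 is 2.21 Å long (bond order 0.48), C7-S5 is 1.90 Å long (0.67).

Where along this stretch does the transition state lie? The transition state lies at 54% of the stretch of the path in which the bonds change.

How high is the barrier? The calculation gives a 20.7 kcal/mol barrier at B3LYP-D3(BJ)/def2-SVP in the gas phase, in electronic energy, above the minimum at the reactant end of the path. Beside it stands a 37.5 kcal/mol barrier at ωB97M-V/def2-TZVP//B3LYP-D3(BJ)/def2-SVP in the gas phase, in electronic energy, above the minimum at the reactant end of the path.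

Do C9-S5 and C7-S5 change together or one after the other? Along the path C9-S5 changes before C7-S5. C9-S5 has made half of its change by 35% of the stretch of the path in which the bonds change, and C7-S5 has made half of its change by 55% of that stretch.

S5 and its bonds to C9 and C7 are once more the place to look. Then, on the calculated path, 99% into the stretch of the path in which the bonds change, the electronic energy at B3LYP-D3(BJ)/def2-SVP in the gas phase stands at 15.7 kcal/mol above the minimum at the reactant end of the path; C9-S5 is 2.93 Å long (bond order 0.03), C7-S5 is 2.64 Å long (0.12). For the step as drawn, the calculation finds a reaction energy of 14.0 kcal/mol at B3LYP-D3(BJ)/def2-SVP in the gas phase, in electronic energy, between the minima at the two ends of the path. B3LYP-D3(BJ)/def2-SVP puts this step's reaction energy too low: on the same geometries ωB97M-V/def2-TZVP gives +23.4 kcal/mol.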